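The bonds that change can be read off `C[N:2]=[O:6].O=[C:3](O)[NH2:4]>>C[N:2]([O:6][C:3](=O)O)[NH2:4]`. A nitroso compound bearing a methyl group meets carbamic acid, whose amino group sits on the carboxyl carbon. In the product the amino group hangs on the nitroso nitrogen and the carboxyl group on the nitroso oxygen: N2-N4 forms, C3-O6 forms, C3-N4 breaks. The reacting atoms close a ring of four at the transition state. To name the molecules, partner A is `[NH2:4][C:3](=O)O`, which bears C3 and N4, and partner B is `C[N:2]=[O:6]`, which bears N2 and O6. In the calculation at the reactant end of the path the two partners lie side by side in one complex.

In e, and in the order reactant end of the path, transition state, product end, the labelled atoms bear these IAO charges, at B3LYP-D3(BJ)/def2-SVP: N4 -0.50, -0.27, -0.39; C3 0.59, 0.61, 0.65; O6 -0.23, -0.53, -0.33; N2 0.12, 0.05, 0.02.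

O6 is the nitroso oxygen, drawn with a double bond to nitrogen, and N4 is the amino nitrogen of the carbamic acid; of the three places it is at the transition state that O6 is most negative: by 0.30 e against the reactant end of the path, by 0.20 e against the product end; of the three places it is at the transition state that N4 is most positive: by 0.23 e against the reactant end of the path, by 0.12 e against the product end.

Once more in the order reactant end of the path, transition state, product end, the bonds that change have these Wiberg orders (IAO basis, at B3LYP-D3(BJ)/def2-SVP): N2-N4 0.00, 0.74, 1.19; C3-O6 0.00, 0.30, 1.13; C3-N4 1.19, 0.79, 0.00; N2-O6 1.89, 1.17, 0.75.

N2-N4 joins the two nitrogen atoms and C3-O6 ties the nitroso oxygen to the carboxyl carbon; of the bonds that form or break, N2-N4, which forms, has come furthest at the transition state, 62% of its change in bond order, and C3-O6, which forms, least, 27%. The synchronicity at the transition state is 0.74: it is counted only over the bonds that form or break (N2-N4, C3-O6 and C3-N4), not over those that only change their order, and 1 would mean that all of them have gone through the same share of their change in bond order. The carboxyl group and the amino group of partner A have to come apart while the nitroso group of partner B opens up, and to reach its shape at the transition state partner A needs 24.0 kcal/mol of electronic energy and partner B 14.4 kcal/mol at B3LYP-D3(BJ)/def2-SVP in the gas phase: the larger part of the distortion is partner A's. Between the carbamic acid and the nitroso compound the calculation finds an electronic interaction energy of 12.3 kcal/mol between the two distorted partners at the transition state at B3LYP-D3(BJ)/def2-SVP in the gas phase.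

Added up over the changing bonds that end at one atom, the Wiberg orders at the reactant end of the path, at the transition state and at the product end come to: O6 (C3-O6 and N2-O6): 1.89, 1.47, 1.88, lowest at the transition state; N4 (N2-N4 and C3-N4): 1.19, 1.53, 1.19, highest at the transition state. Lowest at the transition state, by 0.10 or more against both ends, in 95, neither lowest nor highest by that much in 5, highest in 0: that is how the sum of the orders of an atom's changing bonds stands in every 100 labelled atoms, in the steps computed for this set as this one was, that have two or more such bonds and are more negative at the transition state than at either end of the path; O6 is among the 95 with the lowest sum at the transition state.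

For the transfer of the amino group onto the nitroso nitrogen the climb comes out as a 53.4 kcal/mol barrier in electronic energy above the separated molecules at ωB97M-V/def2-TZVP//B3LYP-D3(BJ)/def2-SVP in the gas phase.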